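Reading straight off the drawing, `CN(C[CH:7](N)[OH:2])[C:5](O)=[O:1]>>CN(C[C:7](N)=[O:2])[CH:5](O)[OH:1]`, C7 carries an amino group, a hydroxyl group made of O2 and H2, and H7, while C5 is a carbonyl carbon with O1 double-bonded to it, plus a hydroxyl group and a nitrogen. In this step, as in every member of its class, a carbon-hydrogen bond forms, a hydrogen-oxygen bond forms, a carbon-hydrogen bond breaks, a hydrogen-oxygen bond breaks, a carbon-oxygen single bond becomes a double bond and a carbon-oxygen double bond becomes a single bond; the members are steps that start from one molecule, all from two public data sets and recomputed here. The class takes in which changing bonds share an atom and leaves out all else in a structure; in size the members go up to 10 non-hydrogen atoms.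

Note for later: the reactant `CN(C[CH:7](N)[OH:2])[C:5](=[O:1])O` is one open-chain molecule, a carbamic acid whose nitrogen also bears a methyl group and a methylene carbon, and that methylene carbon is the link to C7. Two hydrogens are what I need to track here. H7 starts on C7: C7-H7 breaks and C5-H7 is the new bond at C5. H2 starts on O2: O2-H2 breaks and O1-H2 is the new bond at O1. C7-O2 rises to a double bond and C5-O1 drops to a single bond. At the saddle point the reacting atoms C5, O1, H2, O2, C7 and H7 form a ring of six atoms. The product `CN(C[C:7](N)=[O:2])[CH:5](O)[OH:1]` is new in two places: C7 is now the carbonyl carbon of a primary amide, with O2 as its double-bonded oxygen, and C5 now bears the former H7 and two hydroxyl groups, one of them O1 with the former H2.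

In this class one molecule passes through the saddle point; its barriers here are measured from the minimum at the reactant end of the path, at B3LYP-D3(BJ)/def2-SVP, gas phase, on that level's own geometries and harmonic frequencies. Zero-point energy is what a molecule's vibrations keep at absolute zero; a barrier takes in its change from starting point to saddle point. With zero-point energy the barrier of this step reads 50.0 kcal/mol, in electronic energy 54.9 kcal/mol: they differ by the correction, -4.9 kcal/mol. Counted over 76 of the class's steps, the correction has a median of -4.2 kcal/mol; the middle four fifths reach from -5.1 kcal/mol to -3.3 kcal/mol; the step told here lies inside that range. A margin of 0.9 kcal/mol around the electronic barrier less 4.2 kcal/mol took in at least four in five of these steps: keep it for a further step. On this step the rule predicts 50.7 kcal/mol, the calculation finds 50.0 kcal/mol, 0.7 kcal/mol away, inside the margin.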